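`CC(C)[C:7]#[N+:8][N-:3][C:5](C)=[O:4]`

For the bonds C7-O4, C7-N8, C5-O4 and N3-C5, the drawing to read is `CC(C)[C:7]#[N+:8][N-:3][C:5](C)=[O:4]>>CC(C)[c:7]1[o:4][c:5](C)[n:3][n:8]1`. As drawn, from left to right, this step is a ring closure of an N-acyl nitrile imine to a 1,3,4-oxadiazole.

The left side is an open chain: a nitrile imine whose terminal nitrogen N3 carries an acetyl group, with C5 as the carbonyl carbon and O4 as the carbonyl oxygen. In that chain C7 is triply bonded to N8, N8 bears a formal positive charge and N3 a formal negative charge. The right side is a five-membered ring with no formal charges, made up of C7, N8, N3, C5 and O4. C7-O4 is the new bond on the product side, and it closes that ring. No bond of the left side is gone: C7-N8 is drawn double on the right, C5-O4 drops to a single bond, and N3-C5 rises to a double bond. On the ring, C7 carries an isopropyl group and C5 a methyl group.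

Only the level of the energy changes: the geometries are those of B3LYP-D3(BJ)/def2-SVP; each reaction energy is taken between the reactant and the product, each at its lowest located minimum; electronic energies in the gas phase are used throughout. This step's reaction energy reads -33.2 kcal/mol at B3LYP-D3(BJ)/def2-SVP and -40.9 kcal/mol at ωB97M-V/def2-TZVP; that is a shift of -7.7 kcal/mol. Among the 134 steps counted for this class, the median shift is -8.9 kcal/mol, with eight of ten between -9.7 kcal/mol and -8.1 kcal/mol; among those counted, this step lies over that span. For a further step in this class, its reaction energy at B3LYP-D3(BJ)/def2-SVP less 8.9 kcal/mol stands for the one at ωB97M-V/def2-TZVP, usually to within 0.8 kcal/mol, as far as that span reaches from the median; it is the shift's spread that the margin measures: how near either level comes to the true value is another matter. Applied to this step, the rule turns -33.2 kcal/mol into -42.1 kcal/mol (less 8.9 kcal/mol); the calculation at ωB97M-V/def2-TZVP has -40.9 kcal/mol; the difference, 1.2 kcal/mol, is outside the margin.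

How often such an estimate holds was counted on some computed cases of the class; for further cases it may hold less often.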